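The first reaction is drawn as `C/[N:3]=[N:6]\O.C[NH:2]C>>C[N:3]([NH:6]O)[N:2](C)C`, and the second reaction as `C[CH:8]=[O:12].N[CH:7]=[CH2:11]>>C[CH:8]1[O:12][CH2:11][CH:7]1N`. When dimethylamine adds across the nitrogen-nitrogen double bond of a diazene bearing a methyl and a hydroxyl group, and when acetaldehyde joins vinylamine in a four-membered ring, how do the two barriers stand against each other, in electronic energy and in free energy?

The left side of the first reaction holds two small molecules. One is a diazene: two nitrogen atoms, N3 and N6, joined by a double bond, with a methyl group on N3 and a hydroxyl group on N6. The other is dimethylamine, whose nitrogen N2 carries two methyl groups and one hydrogen, H2. Neither molecule bears a formal charge on any atom.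

Four bonds change in the first reaction. The amine nitrogen attaches to the methyl-bearing end of the diazene: N3-N2 forms. The hydrogen H2 moves from the amine nitrogen to the other diazene nitrogen: N2-H2 breaks and N6-H2 forms. The double bond of the diazene gives way: N6-N3 drops to a single bond. The two methyl groups on N2, the methyl group on N3 and the hydroxyl group on N6 all stay where they are.

What stands at the end is one open chain with three nitrogen atoms in a row, N2, N3 and N6, and the hydroxyl oxygen at its tip. N6 now carries the former H2 and the hydroxyl group. N3 carries its methyl group and has a nitrogen neighbour on each side. N2 has lost its hydrogen and is bound to two methyl groups and to N3. The product has single bonds throughout, and the link between the two former molecules is a nitrogen-nitrogen bond.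

The left side of the second reaction holds acetaldehyde and vinylamine. In acetaldehyde the carbon C8 carries a methyl group and one hydrogen and is joined by a double bond to the oxygen O12. In vinylamine the carbon C7 carries an amino group and one hydrogen and is joined by a double bond to the methylene end, C11. Here too no atom bears a formal charge.

Two new bonds join these molecules, and each runs from one double bond across to the other. C8-C7 forms between the two carbons that bear the groups, and O12-C11 forms between the oxygen and the methylene end. Both double bonds give way: C7-C11 drops to a single bond, and C8-O12 drops to a single bond. No bond breaks as drawn, the atoms of each former double bond stay joined, and every hydrogen stays on the atom that held it at the start.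

The product is a four-membered ring of three carbons and one oxygen. Walking round it from C8 one meets O12, then C11, then C7, and then C8 again. The methyl group and the amino group stand on neighbouring ring atoms, C8 and C7, and the methylene carbon C11 lies between O12 and C7. This product too has single bonds throughout.

The two drawings share a plan: separate molecules on the left, a single molecule on the right, and double bonds used up on the way. They part in several places. The first reaction uses up one double bond, the second reaction two. The first reaction ends in an open chain, the second reaction in a ring. The atoms at the changing bonds of the first reaction are nitrogens and one hydrogen, and those of the second reaction are carbons and an oxygen.

At the transition state of the first reaction the reacting atoms N2, N3, N6 and H2 form a ring of four atoms. At the transition state of the second reaction C7, C8, C11 and O12 form a ring of four atoms as well. These same atoms make up the ring of the drawn product in the second reaction, and the product of the first reaction has no ring.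

Side by side, in the first reaction a hydrogen is among the atoms whose bonds form or break, in the second reaction none is; both start from two molecules and end as one; the two are paired because their electronic barriers lie within 5.0 kcal/mol, their heavy atoms within three, they share no molecule and are not of one class.

Bonds to hydrogen can be counted straight off the left sides. The diazene has four, three at its methyl carbon and one at oxygen, and dimethylamine has seven, six at its methyl carbons and one at N2. In the second reaction acetaldehyde has four, three at its methyl carbon and one at C8. Vinylamine has five: two at C11, one at C7 and two at the amino nitrogen.

Each barrier is counted from the separated molecules; all stand at ωB97M-V/def2-TZVP on geometries from B3LYP-D3(BJ)/def2-SVP in the gas phase. Temperature 298.15 K; zero-point and thermal terms from a frequency calculation at B3LYP-D3(BJ)/def2-SVP.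

The barrier of the first reaction, kind by kind, in kcal/mol: 63.6 (electronic energy), 62.1 (with zero-point energy), 61.6 (enthalpy), 74.5 (free energy, harmonic, 1 atm), 72.6 (free energy, low modes after Grimme, 1 M).

For the second reaction, in kcal/mol: 64.4 in electronic energy, 65.5 with zero-point energy, 64.6 as an enthalpy, 77.3 as a free energy (harmonic, 1 atm), 75.4 as a free energy (low modes after Grimme, 1 M).

Both drawings have two separate molecules on the left of the arrow and a single molecule on the right.

From 1 atm to 1 M both free-energy barriers fall by 1.9 kcal/mol at 298.15 K (RT ln 24.46): in each reaction two molecules become one saddle point. What is left of the last step once the standard state is set aside, about 0.0 in the first reaction and about +0.1 kcal/mol in the second, is the low modes' treatment after Grimme.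

In electronic energy the two barriers lie within 1.0 kcal/mol of each other; in free energy (low modes after Grimme, 1 M) the second reaction's is the higher by 2.8 kcal/mol.

Zero-point energy gives -2.6, the step to enthalpy +0.4, the step to free energy +0.2 and the last step 0.0 kcal/mol to the first reaction's barrier less the second's: in sum -2.0 kcal/mol, from -0.8 kcal/mol in electronic energy to -2.8 kcal/mol in free energy (low modes after Grimme, 1 M); a plus raises the first reaction's barrier against the second's.

The largest of the four parts is that of zero-point energy; in 57 of every 100 pairs of this kind (a hydrogen at the changing bonds in one reaction alone; both from two molecules to one) drawn as this one is, computed alike, in which one step leads at all, the same step leads.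

Zero-point energy shifts the first reaction's barrier by -1.5 and the second reaction's by +1.1 kcal/mol; 2.6 kcal/mol lies between the two steps, and the lower one is the first reaction's.

N2-H2 sits on the nitrogen of dimethylamine, the atom that also carries the two methyl groups.

In the calculation, the first reaction has eleven modes above 2,500 cm-1 in the two separate molecules and ten at the saddle point; the second has nine and nine; in both the first count equals the number of bonds to hydrogen atoms; N2-H2, the one bond to hydrogen that breaks in the first reaction, stands beside one such mode that is missing at its saddle point; the second reaction has no bond to hydrogen that breaks and keeps every such mode.

Bonds to hydrogen stand on one side of the count, everything else on the other: the first reaction's zero-point step has -4.4 from the modes above 2,500 cm-1 and +2.9 kcal/mol from all other modes together, the second's -0.3 and +1.4 kcal/mol: the part of the modes above 2,500 cm-1 is the lower in the first reaction, by 4.1 kcal/mol.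

For our pair, a diazene with dimethylamine beside acetaldehyde with vinylamine, the zero-point step is the lower where a hydrogen is among the atoms whose bonds form or break, as in 67 of 100 pairs of this kind; here every pair of the kind is counted, whichever step leads, and only the two zero-point steps are compared.

The modes above 2,500 cm-1 are the stretches of the bonds to hydrogen; in the first reaction the hydrogen whose bond breaks has no such stretch at the saddle point, and that stretch's zero-point energy comes off the barrier; of the 4.1 kcal/mol that the modes above 2,500 cm-1 put between the two zero-point steps, all other modes together take back 1.5 kcal/mol.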